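At the reactant end of the path stand the two partners, every bond still as drawn. The step as drawn is `[CH:1]#[N+:8][CH2-:7].FC(F)(F)C[C:6]#[CH:5]>>FC(F)(F)C[C:6]1=[CH:5][CH2:7][N:8]=[CH:1]1`. The step drawn here, read from left to right, is a 1,3-dipolar cycloaddition of a nitrile ylide to an alkyne.

The nitrile ylide is a chain of three heavy atoms. C1 carries one hydrogen and is joined to N8 by a triple bond. N8 bears the formal positive charge and is singly bonded to C7, a carbon with two hydrogens and the formal negative charge. The alkyne has a terminal carbon, C5, which carries one hydrogen and is joined by a triple bond to C6. C6 carries a methylene group, and this methylene group links it to the trifluoromethyl group. Reading the labels across the arrow, C1 becomes bonded to C6 and C7 becomes bonded to C5, so two new bonds form, C1-C6 and C7-C5, and no bond breaks. The drawn product holds a five-membered ring with one nitrogen atom and four carbon atoms. Going round that ring, the atoms run C1, C6, C5, C7, N8. The triple bond between C5 and C6 appears there as a double bond, as does the triple bond between C1 and N8, and C6 keeps its side chain outside the ring.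

For the path that now begins, what follows is electronic energy at B3LYP-D3(BJ)/def2-SVP in the gas phase wherever nothing else is named, with each barrier counted from the complex of the two partners. Bond orders are Wiberg bond orders in the IAO basis. The atoms to look at are C1 with C6 and C7 with C5: 3% into the stretch of the path in which the bonds change, the electronic energy at B3LYP-D3(BJ)/def2-SVP in the gas phase stands at 7.4 kcal/mol above the complex of the two partners; C1-C6 is 2.72 Å long (bond order 0.06), C7-C5 is 2.71 Å long (0.06).

How high is the barrier on this path? The calculation gives an 11.0 kcal/mol barrier in electronic energy above the complex of the two partners at B3LYP-D3(BJ)/def2-SVP in the gas phase. Beside it stands an 11.5 kcal/mol barrier in electronic energy above the complex of the two partners at ωB97M-V/def2-TZVP//B3LYP-D3(BJ)/def2-SVP in the gas phase.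

Where does the transition state lie? The transition state lies at 27% of the stretch of the path in which the bonds change. How far have the bond changes come there? Judged by how far the bond changes have come at the transition state, 20% on average (under 40% early, over 60% late), the transition state is early; the per cent of the stretch says where it lies on the way, which is another measure. Along the path the bonds change in one stage.

Attention turns again to C1-C6 and C7-C5: 27% into the stretch of the path in which the bonds change, the electronic energy at B3LYP-D3(BJ)/def2-SVP in the gas phase stands at 11.0 kcal/mol above the complex of the two partners; C1-C6 is 2.46 Å long (bond order 0.21), C7-C5 is 2.43 Å long (0.22). The path goes on beyond the point at 27% of that stretch: the energy there is still 98.9 kcal/mol above the minimum at the product end of the path. The step as a whole carries a -87.9 kcal/mol reaction energy in electronic energy between the minima at the two ends of the path at B3LYP-D3(BJ)/def2-SVP in the gas phase.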